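Two molecules stand at the reactant end of this path, and the atoms that react carry labels: `F[c:1]1nc[cH:7][n:2][n:3]1.C[Si](C)(C)C[C:9]#[CH:8]>>C[Si](C)(C)C[c:9]1[cH:7]cn[c:1](F)[cH:8]1.[N:2]#[N:3]`. The ring `F[c:1]1nc[cH:7][n:2][n:3]1` has six atoms, three of them carbon and three nitrogen. C1 carries the fluorine atom and is bonded to N3, N3 is bonded to N2, and N2 is bonded to C7. C1 and C7 stand opposite each other across the ring. The alkyne `C[Si](C)(C)C[C:9]#[CH:8]` has a triple bond between C8 and C9. C8 carries a hydrogen atom, and C9 carries a methylene group, which links it to a silicon atom with three methyl groups.

Comparing the two sides of the arrow, C1-C8 and C7-C9 are the two new bonds, and C1-N3 and N2-C7 break. C8 bonds to C1 and C9 to C7, so the alkyne bridges the ring. N2 and N3 leave as dinitrogen, `N#N`. The new ring of six atoms in `C[Si](C)(C)C[c:9]1[cH:7]cn[c:1](F)[cH:8]1` holds the fluorine atom on C1 and the silicon side chain on C9. The step drawn here, read from left to right, is a Diels-Alder reaction of a triazine or pyridazine with an alkyne in which dinitrogen leaves in the same kinetic step. From the saddle point the path followed at this level leads down to the aromatic ring and dinitrogen and passes the bicyclic adduct's geometry without stopping at a minimum.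

Here the level is B3LYP-D3(BJ)/def2-SVP in the gas phase, energies are told in electronic energy and a barrier is measured from the complex of the two partners, save where something else is named. Bond orders are Wiberg bond orders in the IAO basis and charges are IAO charges. The atoms to watch are C1 and C8 on one side of the ring, C7 and C9 on the other, with N3 and N2 beside them. 2% of the way along the stretch of the path in which the bonds change, the electronic energy at B3LYP-D3(BJ)/def2-SVP in the gas phase lies 18.4 kcal/mol above the complex of the two partners; C1-C8 measures 2.36 Å (bond order 0.11), C7-C9 measures 2.54 Å (0.08), C1-N3 measures 1.34 Å (1.35), N2-C7 measures 1.34 Å (1.43).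

Where on this stretch does the transition state lie? 17% of the stretch of the path in which the bonds change lies before the transition state. The saddle point carries a 26.4 kcal/mol barrier in electronic energy above the complex of the two partners at B3LYP-D3(BJ)/def2-SVP in the gas phase. Beside that figure the calculation places a 28.9 kcal/mol barrier in electronic energy above the complex of the two partners at ωB97M-V/def2-TZVP//B3LYP-D3(BJ)/def2-SVP in the gas phase.

How far have C1-C8, C7-C9, C1-N3 and N2-C7 come at the transition state? Early or late is judged here by the bond orders: on average the four forming and breaking bonds have come 20% of their way at the transition state (early under 40%, late over 60%), which makes it early; the place on the way, in per cent of the stretch, is a second measure.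

Of the two bonds that break, which has come further at the transition state? C1-N3 and N2-C7 are about equally far along at the transition state.

Do the bonds change together or one after the other? Along the path C1-N3 lags behind C1-C8, and along the path C7-C9 changes before N2-C7. For the two bonds that break, along the path N2-C7 and C1-N3 change together. The path runs in two stages through a single transition state, with no minimum between them.

At which points of the stretch are the four bonds half changed? C1-C8 is half changed at 28% of the stretch of the path in which the bonds change, and C7-C9 is half changed at 33% of that stretch. C1-N3 is half changed at 66% of that stretch, and N2-C7 is half changed at 66% of that stretch.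

The pairs to read once more are C1 and N3, N2 and C7, next to the new bonds at C8 and C9. 98% of the way along the stretch of the path in which the bonds change, the electronic energy at B3LYP-D3(BJ)/def2-SVP in the gas phase lies 61.8 kcal/mol below the complex of the two partners; C1-C8 measures 1.41 Å (bond order 1.29), C7-C9 measures 1.42 Å (1.30), C1-N3 measures 2.22 Å (0.10), N2-C7 measures 2.29 Å (0.10).

The point at 98% of that stretch is not the path's end: its energy stands 33.5 kcal/mol above the minimum at the product end of the path. The step has a reaction energy that comes to -95.3 kcal/mol in electronic energy between the minima at the two ends of the path at B3LYP-D3(BJ)/def2-SVP in the gas phase.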